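Student: Which bonds have to be made and broken in `C[C:7](=[O:8])[N:1](C)[Si:6](C)(C)c1ccncc1>>C/[C:7]([O:8][Si:6](C)(C)c1ccncc1)=[N:1]\C`, and how far does the barrier of this step depend on the kind of calculation?

Tutor: The bond to make is Si6-O8 and the bond to break is Si6-N1. As drawn, from left to right, this step is a 1,3-shift of a silyl group from nitrogen to oxygen. Take the left side of the arrow. The molecule there is an amide. C7 is the carbonyl carbon: it bears a methyl group, a double bond to O8 and a single bond to N1. N1 has three single bonds, one to C7, one to a methyl group and one to Si6. Si6 is a silicon atom with four single bonds: to N1, to two methyl groups and to a carbon of a pyridine ring. That ring has six atoms, five of them carbon and one nitrogen, and the carbon attached to silicon stands opposite the ring nitrogen. O8 is bonded to C7 alone on this side.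

On the right side of the arrow stands a silyl imidate. Its new bond is Si6-O8, N1-C7 rises to a double bond, and C7-O8 drops to a single bond. N1 now bears a methyl group and C7, and O8 stands between C7 and Si6. Both molecules are neutral and hold the same atoms, which makes them isomers.

Electronic energies in the gas phase, barriers from the reactant at its lowest located minimum; both levels on geometries from B3LYP-D3(BJ)/def2-SVP. At B3LYP/def2-SVP this step's barrier is 15.1 kcal/mol, at B3LYP-D3(BJ)/def2-SVP 15.7 kcal/mol: a move by +0.6 kcal/mol. Eight of ten of the 92 steps of its class computed alike show a move between +0.5 kcal/mol and +1.4 kcal/mol, with a median of +1.0 kcal/mol: this step lies inside that span. A next step of this class computed alike: its barrier at B3LYP/def2-SVP plus the class's median, give or take 0.5 kcal/mol, is what to expect at B3LYP-D3(BJ)/def2-SVP: it held in eight of ten or more of these steps. For this step too the sum came within the allowance: 16.1 kcal/mol, 0.4 kcal/mol from its barrier at B3LYP-D3(BJ)/def2-SVP; without the median added the miss is 0.6 kcal/mol; this step is one of the 92 steps counted.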